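The forecaster saw the two drawn structures, the list of bonds that change, and the method to be used. It saw no energy, no length and no bond order from the calculation.

What do the structures show? The reactant is `CC(C)=CN/C=C\O` and the product is `C=C(C)C1NC1CO`. With labels on the reacting atoms the step reads `C[C:1](=[CH:7]N/[CH:4]=[CH:5]\O)[CH3:8]>>C[C:1]([CH:7]1N[CH:4]1[CH2:5]O)=[CH2:8]`. H8 sits on the methyl carbon C8, which is bonded to C1, and C1 is doubly bonded to C7. C7 and C4 are both bonded to the same nitrogen atom. C4 is doubly bonded to C5, and C5 carries the hydroxyl group.

Which bonds must change? C8-H8 breaks and C5-H8 forms, which moves the hydrogen from one end of the chain to the other. C7-C4 forms, and a ring of three atoms closes through the nitrogen. C8-C1 rises to a double bond, C1-C7 drops to a single bond, and C5-C4 drops to a single bond. The reacting atoms make up a ring of six atoms at the transition state.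

How high did the forecaster put the barrier? The forecaster reasoned that the six reacting atoms would have to bend sharply to bring the two carbon atoms on nitrogen within bonding distance. It reasoned that this bending at nitrogen would be paid for already at the transition state. The barrier was therefore expected to lie above that of ordinary hydrogen transfers of this type.

Where did the forecaster put the transition state? The forecaster thought that the product would give up the conjugation on both sides of the nitrogen and take on the cost of the small ring. From this it expected a step that costs energy, and it expected the transition state to come late.

What followed for the two bonds to hydrogen? The forecaster pictured the hydrogen as largely handed over to its new carbon. The breaking bond was expected to be stretched further than the forming one, and the forming one was expected to be still longer than a normal bond of its kind.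

Now the geometry. The bond that breaks starts from C8-H8 at 1.10 Å at the reactant end of the path. At the saddle point the calculation gives C5-H8 at 1.34 Å and C7-C4 at 1.96 Å and C8-H8 at 1.49 Å at the transition state. The two new bonds end as C5-H8 at 1.11 Å at the product end of the path and C7-C4 at 1.49 Å.

How far have the bonds changed at that point? In what follows, charges are IAO charges and bond orders are Wiberg bond orders in the IAO basis, at B3LYP-D3(BJ)/def2-SVP. For the hydrogen, the calculation gives that C8-H8 stands at 59% of its change in bond order at the transition state and that C5-H8 stands at 56% of its change in bond order. For the ring closure, C7-C4 stands at 43% of its change in bond order. Over these bonds, on average the three forming and breaking bonds stand at 52% of their change in bond order. As for the course of the change, along the path the bonds change in one stage.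

Now the energies. Throughout, the level is ωB97M-V/def2-TZVP//B3LYP-D3(BJ)/def2-SVP in the gas phase and the energies are given in electronic energy, unless something else is named; a barrier is counted from the minimum at the reactant end of the path. The calculation gives a barrier of 55.3 kcal/mol in electronic energy above the minimum at the reactant end of the path at ωB97M-V/def2-TZVP//B3LYP-D3(BJ)/def2-SVP in the gas phase. The step ends with a reaction energy of 12.5 kcal/mol in electronic energy between the minima at the two ends of the path at ωB97M-V/def2-TZVP//B3LYP-D3(BJ)/def2-SVP in the gas phase. With other methods, on this one geometry the barrier in electronic energy above the minimum at the reactant end of the path in the gas phase comes to 55.2 kcal/mol at B3LYP-D3(BJ)/def2-SVP, 54.9 kcal/mol at M06-2X/def2-TZVP and 55.3 kcal/mol at ωB97M-V/def2-TZVP.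

What became of each item? On the barrier: the blind forecast of 54.0 kcal/mol for the barrier in electronic energy above the minimum at the reactant end of the path at ωB97M-V/def2-TZVP//B3LYP-D3(BJ)/def2-SVP in the gas phase came out 1.3 kcal/mol too low, which counts as a hit. On the place of the transition state: the blind forecast that the transition state would be late does not hold: the transition state is central. On the forming bond to hydrogen: the blind forecast of 1.32 Å for C5-H8 at the transition state came out 0.02 Å too short, which counts as a hit. On the breaking bond to hydrogen: the forecast of 1.42 Å for C8-H8 came out 0.07 Å too short, which counts as a hit.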